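`C/[N:8]=[C:3](C)/[CH:9]=[C:6](/C)[O:5][C:2](=O)CC#N`

Methyl groups sit on three of the reacting atoms, N8, C3 and C6, and C9 bears one hydrogen, as the reaction drawn here has it: `C/[N:8]=[C:3](C)/[CH:9]=[C:6](/C)[O:5][C:2](=O)CC#N>>C[N:8](/[C:3](C)=[CH:9]\[C:6](C)=[O:5])[C:2](=O)CC#N`

The step drawn here, read from left to right, is a 1,5-shift of an acyl group from oxygen to nitrogen.

What is the reactant? It is an open chain of five atoms, N8, C3, C9, C6 and O5, with the acyl group at its oxygen end. Double and single bonds alternate along this chain as drawn: N8-C3 is a double bond, C3-C9 a single bond, C9-C6 a double bond and C6-O5 a single bond. At the other end, N8 bears its methyl group and C3, and nothing else.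

What does the acyl group consist of? Its carbonyl carbon is C2. Besides O5, C2 bears a doubly bonded oxygen and a methylene group, and the methylene group carries the cyano group. The doubly bonded oxygen, the methylene group and the cyano group stand unchanged on both sides of the arrow.

Which bonds form and which break? One of each: N8-C2 forms and O5-C2 breaks.

What becomes of the chain? All four of its bonds change their order. C3-C9 rises to a double bond, and C6-O5 rises to a double bond. N8-C3 drops to a single bond, and C9-C6 drops to a single bond. The methyl groups on C3 and C6 and the hydrogen on C9 stay where they are.

What is new in the product? In `C[C:6](=[O:5])/[CH:9]=[C:3](/C)[N:8](C)[C:2](=O)CC#N`, N8 bears three carbons, its methyl group, C3 and C2, and is now an amide nitrogen. O5 is now a ketone oxygen on C6.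

In this class one molecule passes through the saddle point; level, geometries and harmonic frequencies: B3LYP-D3(BJ)/def2-SVP; an ideal gas, 298.15 K, 1 atm; barriers count from the reactant at its lowest located minimum.

Added here are the changes in zero-point energy and thermal enthalpy and the entropy term, which is minus the temperature times the change in entropy.

In electronic energy 2.5 kcal/mol, in free energy 3.8 kcal/mol: this reaction's correction comes to +1.3 kcal/mol.

One molecule keeps its translation and nearly all its rotation: the entropy term alone comes to +2.0 kcal/mol.

Four in five of 96 counted reactions of the class show a correction from +1.2 kcal/mol to +2.5 kcal/mol, median +2.0 kcal/mol; here it lies inside that range.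

Adding 2.0 kcal/mol to the electronic barrier of each of these reactions gave the one in free energy to within 0.8 kcal/mol in at least four cases in five: the margin to keep.

Here: 4.5 kcal/mol by the sum, 3.8 kcal/mol by the calculation: 0.7 kcal/mol apart, inside the margin.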